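I read the drawing before anything else: `CO[C:6](=[CH2:5])[N-:7][N+:1]#[C:8]c1ccc(C#N)cc1>>CO[C:6]1=[N:7][N:1]=[C:8](c2ccc(C#N)cc2)[CH2:5]1`. C6 carries a methoxy group and is double-bonded to the methylene end, C5. C8 carries a phenyl ring with a cyano group para to it. N7 bears the negative charge and N1 the positive one. N1 is triple-bonded to C8. The product on the right is neutral, and it is a five-membered ring with both nitrogens in it. That tells me what has to happen. C8-C5 forms. C6-C5 drops to a single bond. N7-C6 rises to a double bond. C8-N1 is drawn triple on the left and double on the right.

The step drawn here, read from left to right, is a 1,5-electrocyclisation of an N-vinyl nitrile imine.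

Now I fix the geometries. The saddle point and the minima on both sides were optimised at B3LYP-D3(BJ)/def2-SVP in the gas phase. Every other level is a single point on those geometries. I have three questions. How high is the saddle point? How much energy separates the two ends? How far do these numbers differ from level to level?

Unless something else is named, barriers are counted from the reactant at its lowest located minimum and given in electronic energy, in the gas phase, at B3LYP-D3(BJ)/def2-SVP. I begin at the level of the geometries, and I write down a barrier of 13.7 kcal/mol in electronic energy above the reactant at its lowest located minimum at B3LYP-D3(BJ)/def2-SVP in the gas phase. The two ends are separated by a reaction energy of -46.5 kcal/mol in electronic energy between the reactant and the product, each at its lowest located minimum at B3LYP-D3(BJ)/def2-SVP in the gas phase.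

I turn to B3LYP/6-31G(d). What does the saddle point cost there? I note a barrier of 12.7 kcal/mol in electronic energy above the reactant at its lowest located minimum at B3LYP/6-31G(d)//B3LYP-D3(BJ)/def2-SVP in the gas phase. For the two ends I note a reaction energy of -49.6 kcal/mol in electronic energy between the reactant and the product, each at its lowest located minimum at B3LYP/6-31G(d)//B3LYP-D3(BJ)/def2-SVP in the gas phase. How far does this stand from my reference? With B3LYP-D3(BJ)/def2-SVP as the reference, B3LYP/6-31G(d)//B3LYP-D3(BJ)/def2-SVP moves the barrier, counted from the reactant at its lowest located minimum, by no more than 1.0 kcal/mol, in electronic energy in the gas phase: the two values count as about the same.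

Now the same basis set with B3LYP-D3(BJ)/6-31G(d). The step shows a barrier of 11.0 kcal/mol in electronic energy above the reactant at its lowest located minimum at B3LYP-D3(BJ)/6-31G(d)//B3LYP-D3(BJ)/def2-SVP in the gas phase. The two ends come with a reaction energy of -51.5 kcal/mol in electronic energy between the reactant and the product, each at its lowest located minimum at B3LYP-D3(BJ)/6-31G(d)//B3LYP-D3(BJ)/def2-SVP in the gas phase. I check this against the reference too. With B3LYP-D3(BJ)/def2-SVP as the reference, B3LYP-D3(BJ)/6-31G(d)//B3LYP-D3(BJ)/def2-SVP gives a barrier, counted from the reactant at its lowest located minimum, that is 2.7 kcal/mol lower, in electronic energy in the gas phase.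

Two levels remain, and they share a basis set. I take ωB97X-D/def2-TZVP next. Here the step shows a barrier of 12.9 kcal/mol in electronic energy above the reactant at its lowest located minimum at ωB97X-D/def2-TZVP//B3LYP-D3(BJ)/def2-SVP in the gas phase. Between the two ends I find a reaction energy of -55.1 kcal/mol in electronic energy between the reactant and the product, each at its lowest located minimum at ωB97X-D/def2-TZVP//B3LYP-D3(BJ)/def2-SVP in the gas phase. Again I set it beside the reference. With B3LYP-D3(BJ)/def2-SVP as the reference, ωB97X-D/def2-TZVP//B3LYP-D3(BJ)/def2-SVP moves the barrier, counted from the reactant at its lowest located minimum, by no more than 0.8 kcal/mol, in electronic energy in the gas phase: the two values count as about the same.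

I finish with ωB97M-V/def2-TZVP. The calculation has a barrier of 10.8 kcal/mol in electronic energy above the reactant at its lowest located minimum at ωB97M-V/def2-TZVP//B3LYP-D3(BJ)/def2-SVP in the gas phase. For the two ends I write a reaction energy of -58.3 kcal/mol in electronic energy between the reactant and the product, each at its lowest located minimum at ωB97M-V/def2-TZVP//B3LYP-D3(BJ)/def2-SVP in the gas phase. One comparison is left to make. With B3LYP-D3(BJ)/def2-SVP as the reference, ωB97M-V/def2-TZVP//B3LYP-D3(BJ)/def2-SVP gives a barrier, counted from the reactant at its lowest located minimum, that is 2.9 kcal/mol lower, in electronic energy in the gas phase.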